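At the reactant end of the path stands an open-chain cation, `[CH2:4]=[C:8](Cl)C(=[OH+])[C:9](=[CH2:6])Cl`, built around a single central carbon. That carbon is double-bonded to a hydroxyl oxygen, and the oxygen bears the formal positive charge. Two chlorinated vinyl arms flank the central carbon. In the first arm, C8 carries a chlorine and is double-bonded to the methylene end C4. In the second arm, C9 carries a chlorine and is double-bonded to the methylene end C6. C4 and C6 each bear two hydrogens, and in this structure they are linked only through C8, the central carbon and C9.

The step as drawn is `[OH+]=C([C:8](Cl)=[CH2:4])[C:9](Cl)=[CH2:6]>>OC1=[C:9](Cl)[CH2:6][CH2:4][C+:8]1Cl`.

The step drawn here, read from left to right, is a Nazarov cyclisation.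

The drawn product holds a five-membered ring. Its members are the carbon bearing the hydroxyl group, C9, C6, C4 and C8. In that structure the oxygen belongs to a neutral hydroxyl group, and the formal positive charge stands on C8, which keeps its chlorine. C9 keeps its chlorine as well. Reading the two drawings against each other, C4-C6 forms, while C4-C8, C9-C6 and the carbon-oxygen bond each drop to a single bond and the bond between the central carbon and C9 rises to a double bond. The discussion now stays with C4-C6, the one new bond in the drawing.

Throughout this discussion, barriers are counted from the minimum at the reactant end of the path; unless something else is named they are given in electronic energy, in the gas phase, at B3LYP-D3(BJ)/def2-SVP. Likewise, by bond order is meant the Wiberg bond order in the IAO basis.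

The atoms to look at are C4 and C6. 3% into the stretch of the path in which the bonds change, the electronic energy at B3LYP-D3(BJ)/def2-SVP in the gas phase stands at 5.1 kcal/mol above the minimum at the reactant end of the path; C4-C6 is 2.71 Å long (bond order 0.10).

Where does the transition state lie? The transition state comes at 41% of the stretch of the path in which the bonds change. Judged by how far the bond change has come at the transition state, 33% (under 40% early, over 60% late), the transition state is early; the per cent of the stretch says where it lies on the way, which is another measure.

What is the state of C4-C6 at that saddle point? 41% into the stretch of the path in which the bonds change, the electronic energy at B3LYP-D3(BJ)/def2-SVP in the gas phase stands at 12.0 kcal/mol above the minimum at the reactant end of the path; C4-C6 is 2.29 Å long (bond order 0.35).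

How high is the barrier? The calculation arrives at a barrier in electronic energy above the minimum at the reactant end of the path at B3LYP-D3(BJ)/def2-SVP in the gas phase that comes to 12.0 kcal/mol. Beside it stands a barrier in electronic energy above the minimum at the reactant end of the path at ωB97M-V/def2-TZVP//B3LYP-D3(BJ)/def2-SVP in the gas phase that comes to 13.2 kcal/mol.

At what stage of the stretch has the change in C4-C6 reached its midpoint? C4-C6 is half changed at 53% of the stretch of the path in which the bonds change. The path runs in one stage.

Once more the bond to look at is C4-C6, between the two methylene carbons. 95% into the stretch of the path in which the bonds change, the electronic energy at B3LYP-D3(BJ)/def2-SVP in the gas phase stands at 14.2 kcal/mol below the minimum at the reactant end of the path; C4-C6 is 1.60 Å long (bond order 0.93). At 95% of that stretch the path is not yet at its end: the energy there lies 10.1 kcal/mol above the minimum at the product end of the path. The calculation assigns the step a -24.3 kcal/mol reaction energy in electronic energy between the minima at the two ends of the path at B3LYP-D3(BJ)/def2-SVP in the gas phase.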